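Which groups sit on the reacting atoms of this step, `CC[N+:5](=[CH2:3])[O-:8].C[C:1]([N+](=O)[O-])=[CH2:2]>>CC[N:5]1[CH2:3][C@:1](C)([N+](=O)[O-])[CH2:2][O:8]1`?

As drawn, from left to right, this step is a 1,3-dipolar cycloaddition of a nitrone to an alkene.

The nitrone `CC[N+:5](=[CH2:3])[O-:8]` has an ethyl group on N5. N5 carries a positive formal charge, has a double bond to the methylene carbon C3 and a single bond to O8, and O8 carries a negative formal charge. The alkene `C[C:1]([N+](=O)[O-])=[CH2:2]` has both of its substituents on one end: C1 bears a methyl group and a nitro group, and C2 is a methylene end with two hydrogens.

Which bonds are new on the product side? Two bonds form: C3-C1 joins the nitrone's carbon to the substituted end of the alkene, and O8-C2 joins the nitrone's oxygen to the methylene end.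

Which bonds are gone? The two drawn double bonds are lost as such: C3-N5 drops to a single bond, and C1-C2 drops to a single bond.

What does the product look like? `CC[N:5]1[CH2:3][C@:1](C)([N+](=O)[O-])[CH2:2][O:8]1` is a single molecule with a ring of five atoms, running N5, C3, C1, C2, O8 and back to N5. N5 and O8 carry no formal charge there, and C1 has four neighbours: C2, C3, the methyl carbon and the nitrogen of the nitro group.

The comparison is of electronic energies in the gas phase; by reaction energy is meant the difference between the separate, relaxed molecules of the two sides; the two levels differ in how the energy is computed, not in the structures: the geometries are those of B3LYP-D3(BJ)/def2-SVP.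

This step's reaction energy is -29.5 kcal/mol at B3LYP-D3(BJ)/def2-SVP and -33.7 kcal/mol at ωB97M-V/def2-TZVP; the shift is -4.2 kcal/mol.

Within the class, over 482 counted steps, the same change of level shifts the reaction energy by -3.8 kcal/mol in the median, by -6.0 kcal/mol to -2.4 kcal/mol in eight of ten; among those counted, this step lies inside that span.

For a further step of this class, its reaction energy at B3LYP-D3(BJ)/def2-SVP less 3.8 kcal/mol stands for the one at ωB97M-V/def2-TZVP, allowing 2.2 kcal/mol (how far that span reaches from its median); it is the shift's spread that the margin measures: how near either level comes to the true value is another matter.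

This step by the rule: -29.5 kcal/mol less 3.8 kcal/mol comes to -33.3 kcal/mol; the calculation at ωB97M-V/def2-TZVP has -33.7 kcal/mol, 0.4 kcal/mol away, inside the margin.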